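Groups at the reacting atoms, read from the drawing of `[N-:4]=[N+:9]=[O:6].CC(C)O[CH:8]=[C:5](C)C>>CC(C)O[C@H:8]1[N:4]=[N:9][O:6][C:5]1(C)C`: C8 carries one hydrogen and the isopropoxy oxygen, and C5 carries two methyl groups. The step drawn here, read from left to right, is a 1,3-dipolar cycloaddition of nitrous oxide to an alkene.

Taking the partners one at a time. `[N-:4]=[N+:9]=[O:6]` is a three-atom chain with no substituents: N4 at one end with the formal negative charge, N9 in the middle with the formal positive charge, O6 at the other end. In `CC(C)O[CH:8]=[C:5](C)C` the reacting unit is the double bond between C5 and C8. The pairing of the ends matters for my notes: the oxygen end meets the dimethyl carbon, and the terminal nitrogen meets the carbon with the isopropoxy group. O6-C5 forms and N4-C8 forms in the same step. C5-C8 drops to a single bond, and O6-N9 drops to a single bond. What is new in `CC(C)O[C@H:8]1[N:4]=[N:9][O:6][C:5]1(C)C` is the ring closed by those two bonds, with the formal charges gone: C5 now bears O6, and C8 now bears N4 and is a stereocentre as drawn.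

Counted from the separated molecules: electronic energies, gas phase, geometries from B3LYP-D3(BJ)/def2-SVP throughout. +3.4 kcal/mol: by so much this step's barrier moves from B3LYP-D3(BJ)/def2-SVP, 23.2 kcal/mol, to B3LYP-D3(BJ)/def2-TZVP, 26.6 kcal/mol. For that change the class's median is +3.4 kcal/mol over 284 steps computed alike; eight of ten lie between +3.0 kcal/mol and +4.0 kcal/mol; this step lies inside that span. For a next step of this class computed alike, add the class's median to its barrier at B3LYP-D3(BJ)/def2-SVP and allow 0.6 kcal/mol either way for the barrier at B3LYP-D3(BJ)/def2-TZVP: it held in eight of ten or more of these steps. If nothing is added, this step's barrier at B3LYP-D3(BJ)/def2-SVP is 3.4 kcal/mol off the one at B3LYP-D3(BJ)/def2-TZVP; the sum with the median is 26.6 kcal/mol, 0.0 kcal/mol the distance left: within the allowance. This step is one of the 284 steps counted.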